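`CO[B:7](OC)[C@H:2]1[CH:3]=[CH:4][C:1](CC#N)=[CH:6]1`

Start with the drawing. The molecule is built on a five-membered carbon ring. Boron, with its two methoxy groups, sits on C2, the one saturated ring carbon, which also carries a hydrogen. Right next to C2 stand C3 and C6. C3-C4 and C1-C6 are drawn as double bonds, and the cyanomethyl group sits on C1, next to C6. The step as drawn is `CO[B:7](OC)[C@H:2]1[CH:3]=[CH:4][C:1](CC#N)=[CH:6]1>>CO[B:7](OC)[C@@H:3]1[CH:2]=[CH:6][C:1](CC#N)=[CH:4]1`. B7-C3 forms and B7-C2 breaks. C2-C6 rises to a double bond, C4-C1 rises to a double bond, C3-C4 drops to a single bond and C1-C6 drops to a single bond.

As drawn, from left to right, this step is a [1,5]-sigmatropic shift of a boryl group around a cyclopentadiene ring. The two sides of this step are mirror images of one molecule, which a drawing without stereo marks does not show: the step is degenerate.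

What should such a step cost? The forecaster pictured boron bridging C2 and C3 at the transition state. The forecaster reasoned that the empty orbital on boron would take up the ring electrons and open an easy path. The two methoxy groups should donate into that orbital, and the forecaster argued that this would weaken its pull on the ring electrons. The barrier should then stand above that of a bare or alkyl-substituted boryl group. For the two ends, the forecaster reasoned that each would have boron on a saturated ring carbon and the cyanomethyl group on an internal diene carbon. The forecaster supposed that only second-neighbour and conformational details should then separate them, a mistaken premise, since the two ends are mirror images with no second-neighbour difference at all. The forecaster concluded that the step should be very slightly downhill.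

Now for the figures: energies are given in electronic energy at ωB97M-V/def2-TZVP//B3LYP-D3(BJ)/def2-SVP in the gas phase and a barrier is counted from the reactant at its lowest located minimum, unless something else is named. The calculation arrives at a barrier that comes to 15.0 kcal/mol above the reactant at its lowest located minimum, in electronic energy at ωB97M-V/def2-TZVP//B3LYP-D3(BJ)/def2-SVP in the gas phase. The blind forecast of 17.0 kcal/mol for the barrier in electronic energy above the reactant at its lowest located minimum at ωB97M-V/def2-TZVP//B3LYP-D3(BJ)/def2-SVP in the gas phase proved 2.0 kcal/mol too high, which counts as a hit.

Zero-point energy is the energy of vibration that a molecule keeps even in its lowest state. With that term included, the step shows a barrier that comes to 14.0 kcal/mol above the reactant at its lowest located minimum, in electronic energy with zero-point energy at ωB97M-V/def2-TZVP//B3LYP-D3(BJ)/def2-SVP in the gas phase. Enthalpy comes next, with a barrier that comes to 13.8 kcal/mol above the reactant at its lowest located minimum, in enthalpy at ωB97M-V/def2-TZVP//B3LYP-D3(BJ)/def2-SVP in the gas phase. At B3LYP-D3(BJ)/def2-SVP in the gas phase, enthalpy in place of electronic energy lowers the barrier, counted from the reactant at its lowest located minimum, by 1.2 kcal/mol. Free energy brings a barrier that comes to 14.6 kcal/mol above the reactant at its lowest located minimum, in free energy (harmonic, 1 atm) at ωB97M-V/def2-TZVP//B3LYP-D3(BJ)/def2-SVP in the gas phase. At B3LYP-D3(BJ)/def2-SVP in the gas phase, free energy (harmonic, 1 atm) in place of electronic energy moves the barrier, counted from the reactant at its lowest located minimum, by 0.4 kcal/mol: the two values count as about the same. The treatment of the low modes gives a barrier that comes to 14.4 kcal/mol above the reactant at its lowest located minimum, in free energy (low modes after Grimme, 1 atm) at ωB97M-V/def2-TZVP//B3LYP-D3(BJ)/def2-SVP in the gas phase. With the standard state changed, the harmonic count stands at a barrier that comes to 14.6 kcal/mol above the reactant at its lowest located minimum, in free energy (harmonic, 1 M) at ωB97M-V/def2-TZVP//B3LYP-D3(BJ)/def2-SVP in the gas phase. The same change in the low-mode count leaves a barrier that comes to 14.4 kcal/mol above the reactant at its lowest located minimum, in free energy (low modes after Grimme, 1 M) at ωB97M-V/def2-TZVP//B3LYP-D3(BJ)/def2-SVP in the gas phase.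

Every barrier so far starts from one zero. The minimum at the reactant end of the path is a starting point of its own. Counted from there, the step has a barrier that comes to 14.2 kcal/mol above the minimum at the reactant end of the path, in electronic energy at ωB97M-V/def2-TZVP//B3LYP-D3(BJ)/def2-SVP in the gas phase.

Where does the step lead? The path closes with a reaction energy that comes to 0.0 kcal/mol between the minima at the two ends of the path, in electronic energy at ωB97M-V/def2-TZVP//B3LYP-D3(BJ)/def2-SVP in the gas phase. The step has a reaction energy that comes to 0.0 kcal/mol between the reactant and the product, each at its lowest located minimum, in electronic energy at ωB97M-V/def2-TZVP//B3LYP-D3(BJ)/def2-SVP in the gas phase. The calculation also returns a reaction energy that comes to 0.0 kcal/mol between the minima at the two ends of the path, in electronic energy at B3LYP-D3(BJ)/def2-SVP in the gas phase. The blind forecast of -0.3 kcal/mol for the reaction energy in electronic energy between the reactant and the product, each at its lowest located minimum at ωB97M-V/def2-TZVP//B3LYP-D3(BJ)/def2-SVP in the gas phase proved 0.3 kcal/mol too low, which counts as a hit.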